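`CCO[C@@H:6]([CH:7]=[CH2:2])[O:4][C:8](C(F)(F)F)=[NH:3]`

What has to be made and what has to be broken? N3-C2 has to form and O4-C6 has to break in `CCO[C@@H:6]([CH:7]=[CH2:2])[O:4][C:8](C(F)(F)F)=[NH:3]>>CCO/[CH:6]=[CH:7]\[CH2:2][NH:3][C:8](C(F)(F)F)=[O:4]`. Those two labels alone leave the rest of the step unexplained, so the chain needs reading atom by atom. In the reactant, C2 is a terminal methylene carbon, double-bonded to C7. C7 is joined to C6, which carries the ethoxy group and O4. O4 is joined to C8, which carries the trifluoromethyl group and a double bond to N3. C2 and N3 are therefore the two ends of one chain of six atoms. In the product, C8-O4 has risen to a double bond and N3-C8 has dropped to a single bond. C6-C7 has risen to a double bond and C7-C2 has dropped to a single bond.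

As drawn, from left to right, this step is a [3,3]-sigmatropic rearrangement of an allylic imidate to an amide (the Overman type).

What stands behind any energy for this step? The saddle point and the minima on both sides were optimised at B3LYP-D3(BJ)/def2-SVP, and every other level here is a single point on those geometries. At the saddle point, the reacting atoms form a ring of six atoms, in a chair shape. Two things remain open. How high is the barrier, and how far does that number differ from level to level? For everything below, the level is B3LYP-D3(BJ)/def2-SVP in the gas phase, the energies are given in electronic energy and a barrier is counted from the reactant at its lowest located minimum, unless something else is named.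

Start with the differences, one at a time. Going from B3LYP-D3(BJ)/def2-SVP to B3LYP-D3(BJ)/6-31G(d)//B3LYP-D3(BJ)/def2-SVP, in electronic energy in the gas phase, moves the barrier, counted from the reactant at its lowest located minimum, by 0.8 kcal/mol: the two values count as about the same. And the second difference? Going from B3LYP-D3(BJ)/def2-SVP to B3LYP-D3(BJ)/def2-TZVP//B3LYP-D3(BJ)/def2-SVP, in electronic energy in the gas phase, lowers the barrier, counted from the reactant at its lowest located minimum, by 1.8 kcal/mol.

Those are only shifts, and a sceptic still wants the barriers themselves. In the calculation, the barrier in electronic energy above the reactant at its lowest located minimum in the gas phase, always with the saddle point and the minima on both sides as optimised at B3LYP-D3(BJ)/def2-SVP, comes to 23.1 kcal/mol at B3LYP-D3(BJ)/def2-SVP, 22.3 kcal/mol at B3LYP-D3(BJ)/6-31G(d) and 21.3 kcal/mol at B3LYP-D3(BJ)/def2-TZVP.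

One question is left: what separates the two ends of the step? The calculation has a reaction energy of -21.2 kcal/mol in electronic energy between the reactant and the product, each at its lowest located minimum at B3LYP-D3(BJ)/def2-SVP in the gas phase. Next comes a reaction energy of -19.5 kcal/mol in electronic energy between the reactant and the product, each at its lowest located minimum at B3LYP-D3(BJ)/6-31G(d)//B3LYP-D3(BJ)/def2-SVP in the gas phase. The remaining value is a reaction energy of -19.4 kcal/mol in electronic energy between the reactant and the product, each at its lowest located minimum at B3LYP-D3(BJ)/def2-TZVP//B3LYP-D3(BJ)/def2-SVP in the gas phase. Outside that comparison, ωB97M-V/def2-TZVP, which benchmarks usually find more accurate, gives this step a barrier of 28.4 kcal/mol on the same geometries.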